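Bonds made and broken, read off `C#C[CH:3](C[C:5](O)=[O:8])[OH:1]>>C#C[C:3](C[CH:5](O)[OH:8])=[O:1]`: C5-H3 and O8-H1 form, C3-H3 and O1-H1 break, C3-O1 rises to a double bond and C5-O8 drops to a single bond. The steps classed with this one are steps that start from one molecule, taken from two public data sets and computed anew; they share one pattern of bonds with it: a carbon-hydrogen bond forms, a hydrogen-oxygen bond forms, a carbon-hydrogen bond breaks, a hydrogen-oxygen bond breaks, a carbon-oxygen single bond becomes a double bond and a carbon-oxygen double bond becomes a single bond. Of a structure only the changing bonds, and which of them have an atom in common, decide on membership; 10 non-hydrogen atoms is the largest member's size.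

The reactant, `C#C[CH:3]([OH:1])C[C:5](=[O:8])O`, is a carboxylic acid with a five-carbon chain, and one methylene group links the two reacting carbons. C3 is a secondary alcohol carbon: besides H3 and the hydroxyl oxygen O1, which bears H1, it carries an ethynyl group and that methylene group. C5 is the acid carbon: besides the doubly bonded O8 it carries the acid's hydroxyl group and the same methylene group. H3 crosses from carbon to carbon, H1 from oxygen to oxygen. At the saddle point the reacting atoms form a ring of six atoms, C3, H3, C5, O8, H1 and O1 in turn. The product, `C#C[C:3](=[O:1])C[CH:5](O)[OH:8]`, is a ketone at C3, with O1 as its carbonyl oxygen, and a geminal diol at C5, which now bears the former H3 and two hydroxyl groups, O8-H1 among them.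

Counted from the minimum at the reactant end of the path: electronic energies, gas phase, geometries from B3LYP-D3(BJ)/def2-SVP throughout. 67.7 kcal/mol at B3LYP/def2-SVP, 66.7 kcal/mol at B3LYP-D3(BJ)/def2-SVP: this step's barrier moves by -1.0 kcal/mol between the two. Over 80 steps of the class, computed alike, that change has a median of -0.5 kcal/mol; its middle eight tenths run from -1.2 kcal/mol to +0.1 kcal/mol: this step lies inside that span. The class's median move is small, -0.5 kcal/mol, so it is the allowance that counts; what carries over to a next step computed alike is the barrier at B3LYP/def2-SVP plus the class's median, with an allowance of 0.7 kcal/mol, as an estimate of the barrier at B3LYP-D3(BJ)/def2-SVP: the sum lay that near in eight of ten or more of the steps counted. Two distances for this step: 1.0 kcal/mol between its barriers at B3LYP/def2-SVP and at B3LYP-D3(BJ)/def2-SVP as they stand, 0.5 kcal/mol once the median is added (67.2 kcal/mol): the latter is within the allowance. This step is itself among the 80 steps counted.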